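`C[C:1]1=[CH:10][CH:5]=[C:2](c2ccoc2)[CH2:6][CH2:9]1.[CH2:3]=[CH2:11]`

Which of the bonds H6-C3, H9-C11, H6-C6 and C9-H9 are made and which are broken in `C[C:1]1=[CH:10][CH:5]=[C:2](c2ccoc2)[CH2:6][CH2:9]1.[CH2:3]=[CH2:11]>>C[c:1]1[cH:10][cH:5][c:2](-c2ccoc2)[cH:6][cH:9]1.[CH3:3][CH3:11]`? As drawn, from left to right, this step is a transfer of two hydrogens from a dihydroarene to an alkene, drawn as one step. H6-C3 and H9-C11 form, while H6-C6 and C9-H9 break. The molecule that gives up the hydrogens is `C[C:1]1=[CH:10][CH:5]=[C:2](c2ccoc2)[CH2:6][CH2:9]1`, a six-membered carbon ring that runs C1, C10, C5, C2, C6, C9. It has double bonds at C1-C10 and C5-C2, with the single bond C10-C5 between them. C6 and C9 are neighbouring methylene carbons: C6 bears H6 and one further hydrogen, and C9 bears H9 and one further hydrogen. C6 is bonded to C2, which carries a furan ring, and C9 is bonded to C1, which carries a methyl group. The molecule that takes up the hydrogens is ethene, `[CH2:3]=[CH2:11]`, with two hydrogens on each of C3 and C11. C3-C11 drops to a single bond, and in `[CH3:3][CH3:11]` C3 and C11 each bear three hydrogens. C6-C9, C6-C2, C9-C1 and C10-C5 gain double-bond character. The new ring in `C[c:1]1[cH:10][cH:5][c:2](-c2ccoc2)[cH:6][cH:9]1` is a benzene ring, in which C6 and C9 each bear one hydrogen. The two barriers are taken from the separated molecules; one level serves throughout, B3LYP-D3(BJ)/def2-SVP, for geometries and harmonic frequencies too; free energies are for ideal gases at 1 atm each, 298.15 K; in this class two molecules meet at the saddle point. The Gibbs free energy of activation is the electronic barrier plus the changes in zero-point energy and thermal enthalpy, plus the entropy term, which is minus the temperature times the change in entropy. A correction of +8.4 kcal/mol leads from this step's barrier of 24.0 kcal/mol in electronic energy to 32.4 kcal/mol in free energy. Two molecules become one unit at the saddle point, so free motion turns into vibration: the entropy term alone comes to +11.8 kcal/mol. 50 steps of the class are counted: their median correction is +8.7 kcal/mol, and four of five run from +8.4 kcal/mol to +9.8 kcal/mol; this step's correction lies at the lower end of that range. For a further step of the class: its electronic barrier plus 8.7 kcal/mol, margin 1.1 kcal/mol: enough in at least four of five counted steps. For this step the sum is 32.7 kcal/mol, the computed barrier 32.4 kcal/mol: a gap of 0.3 kcal/mol, inside the margin. B3LYP-D3(BJ)/def2-SVP puts this step's electronic barrier too low: on the same geometries ωB97M-V/def2-TZVP gives 34.5 kcal/mol.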